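`c1cccc(-c2n[n:4]c3n(Cc4ccccc4)nc(c3c2-c2ccccc2)N)c1.[CH3:5][Br:1]`

The bonds to be made and broken are N4-C5 and C5-Br1, in `c1cccc(-c2n[n:4]c3n(Cc4ccccc4)nc(c3c2-c2ccccc2)N)c1.[CH3:5][Br:1]>>c1(Cn2nc(N)c3c2[n+:4]([CH3:5])nc(c3-c2ccccc2)-c2ccccc2)ccccc1.[Br-:1]`. N4-C5 forms. C5-Br1 breaks. On the product side N4 carries a formal positive charge and is bonded to the methyl carbon C5, and bromide stands alone as an anion. The change drawn is an SN2 attack on an alkyl halide by a pyridine-type ring nitrogen.

What has to be known before anyone quotes a barrier for this step? How high is the saddle point, in which kind of energy, and above which zero? One saddle point can carry several numbers, all correct. For a first answer, counting starts at the separated molecules, in gas-phase electronic energy, unless said otherwise. Behind both energies and geometries stands a neural network potential, OrbMol v2. The calculation finds for this step a 23.0 kcal/mol barrier in electronic energy above the isolated molecules. The path was traced from one initial conformer.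

Is a bare electronic energy all that a careful reader needs? The next kind of energy on hand is free energy, with its low modes treated after Grimme. In that treatment each vibration's entropy lies between that of a harmonic oscillator and that of a free rotor, the softer the vibration, the closer to the rotor, while zero-point energy and enthalpy stay harmonic. With this treatment in place, free energy (298 K and 1 atm, low modes after Grimme) in place of electronic energy lifts the barrier from the separate molecules by 13.7 kcal/mol. The saddle point then carries a 36.7 kcal/mol barrier in free energy above the isolated molecules.

One question remains open. From where is the barrier counted: from the two molecules apart, or from the pair that they form? For the pair, the saddle point carries a 29.4 kcal/mol barrier in electronic energy above the two partners' complex. The electronic barrier is 6.4 kcal/mol higher from the two partners' complex than from the isolated molecules. In free energy, the same pair gives a 31.7 kcal/mol barrier in free energy above the two partners' complex. The potential was fitted to ωB97M-V/def2-TZVPD.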